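Look at the two structures with me. The forecaster thought at once of a cycloaddition in which neither molecule should be eager to react. You need names before we go on: partner A is `CO[c:4]1[cH:5][cH:2]o[cH:8]1`, which bears C2, C4, C5 and C8, and partner B is `CC[CH:7]=[O:9]`, which bears C7 and O9. As drawn, the ring carbons C8 and C2 flank the ring oxygen, and the methoxy group stands on C4, next to C8. Two bonds form, C8-C7 and C2-O9, and the reacting atoms make a ring of six atoms at the transition state, on the endo path.

What did the forecaster make of the barrier? The forecaster reasoned that the stabilised ring and the plain aldehyde should both resist. It thought the methoxy group would help somewhat by pushing electron density onto C8. The forecaster expected C8 to act as the nucleophilic end and C7 as the electrophilic one. The forecaster expected the carbon-carbon contact to be the tighter of the two at the saddle point, and it expected the carbon-oxygen contact to stay much longer. And the position of the saddle point? The forecaster reasoned that one advanced bond and one scarcely started bond should average out, so it expected a central transition state.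

Now to the calculation, beginning with geometry. How close have C8 and C7 come? The optimised saddle point shows a C8-C7 distance of 1.87 Å at the transition state, against a C8-C7 distance of 1.57 Å at the product end of the path. The blind forecast of 2.05 Å for C8-C7 at the transition state was 0.18 Å too long. Turn then to the other contact, where you find a C2-O9 distance of 2.04 Å, to be set beside a C2-O9 distance of 1.45 Å at the product end of the path. On this second distance: the blind forecast of 2.45 Å for C2-O9 at the transition state was 0.41 Å too long.

Lengths are one measure; bond orders are another. A word on conventions: the charges are IAO charges and the bond orders are of Wiberg's kind, in the IAO basis, at B3LYP-D3(BJ)/def2-SVP. In these terms C8-C7 has made 62% of its change in bond order at the transition state, and C2-O9 has made 38% of its change in bond order. What does that give for the pair? The two forming bonds have made 50% of their change in bond order on average. As to where the saddle point lies on the path, the blind forecast that the transition state would be central holds: the saddle point is central.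

You may also ask how electrons are shared between the molecules at this point. Here partner A has given up 0.30 e of charge at the transition state.

What remains is the height of the climb. Before any energy, fix the convention: unless something else is named, an energy here is an electronic energy at ωB97M-V/def2-TZVP on geometries from B3LYP-D3(BJ)/def2-SVP in the gas phase, and a barrier is counted from the separated molecules. The geometry level itself yields a 19.2 kcal/mol barrier in electronic energy above the separated molecules at B3LYP-D3(BJ)/def2-SVP in the gas phase. In the refined treatment the two molecules face a 20.7 kcal/mol barrier in electronic energy above the separated molecules at ωB97M-V/def2-TZVP//B3LYP-D3(BJ)/def2-SVP in the gas phase. For the energy, then, the blind forecast of 26.0 kcal/mol for the barrier in electronic energy above the separated molecules at ωB97M-V/def2-TZVP//B3LYP-D3(BJ)/def2-SVP in the gas phase was 5.3 kcal/mol too high.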